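Two bonds have to be made in `C=C/[CH:3]=[N+:7](/C)[O-:2].C[C:1](C(=O)C(F)(F)F)=[CH2:6]>>C=C[C@@H:3]1[N:7](C)[O:2][CH2:6][C@:1]1(C)C(=O)C(F)(F)F`: C3-C1 and O2-C6. C3-N7 drops to a single bond, and C1-C6 drops to a single bond. In the product N7 and O2 carry no formal charge. C3, N7, O2, C6 and C1 make up a five-membered ring there; C1 bears a methyl and a trifluoroacetyl group, C3 an ethenyl group and N7 a methyl group. As drawn, from left to right, this step is a 1,3-dipolar cycloaddition of a nitrone to an alkene. The transition state on this path is exo, with the carbonyl of the trifluoroacetyl group s-cis to the reacting C1-C6 double bond. How high does that saddle point lie? In which kind of energy is the height counted, and from which zero?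

Unless something else is named, an energy here is an electronic energy at ωB97M-V/def2-TZVP on geometries from B3LYP-D3(BJ)/def2-SVP in the gas phase and a barrier is counted from the separated molecules. On that footing the step has a 10.8 kcal/mol barrier above the separated molecules, in electronic energy at ωB97M-V/def2-TZVP//B3LYP-D3(BJ)/def2-SVP in the gas phase. The first rung of the ladder of energies is a 12.1 kcal/mol barrier above the separated molecules, in electronic energy with zero-point energy at ωB97M-V/def2-TZVP//B3LYP-D3(BJ)/def2-SVP in the gas phase. The next rung is an 11.6 kcal/mol barrier above the separated molecules, in enthalpy at ωB97M-V/def2-TZVP//B3LYP-D3(BJ)/def2-SVP in the gas phase. The third rung is a 24.7 kcal/mol barrier above the separated molecules, in free energy (harmonic, 1 atm) at ωB97M-V/def2-TZVP//B3LYP-D3(BJ)/def2-SVP in the gas phase. Another treatment of the low modes gives a 25.9 kcal/mol barrier above the separated molecules, in free energy (low modes after Grimme, 1 atm) at ωB97M-V/def2-TZVP//B3LYP-D3(BJ)/def2-SVP in the gas phase. The standard state of a dissolved species is the fixed concentration to which its free energy is referred, in place of the fixed pressure of a gas. With that change of reference the harmonic treatment gives a 22.9 kcal/mol barrier above the separated molecules, in free energy (harmonic, 1 M) at ωB97M-V/def2-TZVP//B3LYP-D3(BJ)/def2-SVP in the gas phase. The treatment of the low modes, under the same reference, gives a 24.0 kcal/mol barrier above the separated molecules, in free energy (low modes after Grimme, 1 M) at ωB97M-V/def2-TZVP//B3LYP-D3(BJ)/def2-SVP in the gas phase.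

The two partners also form a complex, and this minimum at the reactant end of the path is a starting point of its own. A second count takes it as zero and arrives at a 16.2 kcal/mol barrier above the complex of the two partners, in electronic energy at ωB97M-V/def2-TZVP//B3LYP-D3(BJ)/def2-SVP in the gas phase. The free-energy counterpart is a 17.5 kcal/mol barrier above the complex of the two partners, in free energy (harmonic, 1 M) at ωB97M-V/def2-TZVP//B3LYP-D3(BJ)/def2-SVP in the gas phase. How far apart do the two zeros lie? Counted from the complex of the two partners the barrier in electronic energy at B3LYP-D3(BJ)/def2-SVP in the gas phase is 9.0 kcal/mol higher than counted from the separated molecules. One caution: in a basis of this size each partner borrows the other's basis functions once the two are close, which lowers the complex and the transition state by a few kcal/mol against the separated molecules (basis-set superposition).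

Where does the path lead? The step has a reaction energy of -6.9 kcal/mol between the minima at the two ends of the path, in electronic energy at B3LYP-D3(BJ)/def2-SVP in the gas phase. It has a reaction energy of -16.7 kcal/mol between the minima at the two ends of the path, in electronic energy at ωB97M-V/def2-TZVP//B3LYP-D3(BJ)/def2-SVP in the gas phase.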